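How high is the barrier of this step in two kinds of calculation, and what do I allow for on a next step of its class?

Let us start with the drawing, `COC[c:5]1[n:1][n:4](C)[c:8](=O)[o:2]1>>COC[C:5]#[N+:1][N-:4]C.O=[C:8]=[O:2]`, and with what sits on the reacting atoms. C5 carries a methoxymethyl group, bonded to the ring through its methylene end. N4 carries a methyl group. C8 carries a carbonyl oxygen, which has no label and stays on C8 on both sides of the arrow. N1 and O2 carry no substituent. As drawn, from left to right, this step is a loss of carbon dioxide from a 1,3,4-oxadiazol-2(3H)-one to a nitrile imine.

The reactant holds one five-membered ring. Going round it, you meet C5, N1, N4, C8 and O2, and O2 is bonded back to C5. The ring therefore has two adjacent nitrogens, and its two carbons are both bonded to O2.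

Two bonds break in this step: C5-O2 and N4-C8. These two bonds share no atom, so losing both cuts the ring into two fragments. One fragment holds C8 and O2, and the other holds C5, N1 and N4.

In the fragment with C8, C8-O2 rises to a double bond, and C8 now bears two double bonds to oxygen. The other fragment is `C[N-:4][N+:1]#[C:5]COC`, an open chain. There, C5 and N1 share a triple bond, N1 bears a formal positive charge, and N4, with its methyl group, bears a formal negative charge.

Counted from the reactant at its lowest located minimum: electronic energies, gas phase, geometries from B3LYP-D3(BJ)/def2-SVP throughout.

52.5 kcal/mol at B3LYP-D3(BJ)/def2-SVP, 50.6 kcal/mol at B3LYP-D3(BJ)/def2-TZVP: this step's barrier moves by -1.9 kcal/mol between the two.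

In its class, 83 steps computed alike, the same change comes to -2.7 kcal/mol in the median and to between -3.3 kcal/mol and -2.5 kcal/mol in eight of ten: this step lies over the upper end of that span.

For a next step of this class computed alike: add the class's median to the barrier at B3LYP-D3(BJ)/def2-SVP and allow for 0.6 kcal/mol: in eight of ten or more of these steps the sum lay that near the barrier at B3LYP-D3(BJ)/def2-TZVP.

For this step the sum is 49.8 kcal/mol and the barrier at B3LYP-D3(BJ)/def2-TZVP 50.6 kcal/mol: 0.8 kcal/mol apart, outside the allowance; taken as it is, the barrier at B3LYP-D3(BJ)/def2-SVP misses that at B3LYP-D3(BJ)/def2-TZVP by 1.9 kcal/mol; this step is one of the 83 steps counted. With the geometries unchanged, a better level, ωB97M-V/def2-TZVP, gives this step a barrier of 59.1 kcal/mol.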